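`c12cc(ccc2[o:9][c:4](n1)[NH:2][C:7]([c:1]1[cH:8]c(-c2cccc(c2)OC(F)(F)F)cc[n:6]1)=[O:5])C(O)=O`

I begin at the bond that turns, C7-N2. Here is the whole molecule. `c12cc(ccc2[o:9][c:4](n1)[NH:2][C:7]([c:1]1[cH:8]c(-c2cccc(c2)OC(F)(F)F)cc[n:6]1)=[O:5])C(O)=O` I read the labels one by one. C7 carries O5 and reaches the pyridine ring through C1, and N6 is the ring nitrogen bonded to C1. N2 carries H2 and C4, and C4 sits between O9 and a ring nitrogen in the benzoxazole. No bond forms or breaks: this is a rotation about the bond from carbon to nitrogen in an N-aryl amide. Now I need a source for my numbers. The origin of both geometries and energies is OrbMol v2, a neural network potential.

The forecaster took C7-N2 for a secondary amide bond whose nitrogen also carried the electron-poor benzoxazole carbon C4, a ring that competed with the carbonyl for the lone pair and weakened the partial double bond. The start was read as the disfavoured form, with H2 beside O5 and C4 on the pyridine side, where the two rings crowded each other and had to twist at a cost in conjugation. H2 also pointed away from N6 there, and that stabilising contact was absent. The end looked like the usual arrangement, with C4 beside O5, N2-H2 reaching for a short internal hydrogen bond to N6, and both rings in the amide plane. Some repulsion near O5 from O9 was allowed for, but the end was still judged clearly lower. The forecaster reasoned that the barrier from the strained start would be the smaller of the two directions, as the saddle point lost the amide resonance. At the transition state the lone pair was seen leaving the carbonyl and the axis growing longer.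

Now I follow the turn itself. Where does H2 go? H2 and C4 trade places: H2 is on the side of O5 before the turn, C4 after the turn. The torsion angle O5-C7-N2-H2 moves from about 15° before the turn to 117° at the saddle and to about 180° after the turn. The dihedral angle O5-C7-N2-C4 reads -112° at the transition state, against about -165° before the turn and about 0° after the turn. What does the axis do? Before the turn C7-N2 is 1.38 Å, at the saddle point 1.45 Å, after the turn 1.38 Å. The guess of 1.44 Å for the axis at the transition state lay 0.01 Å too short. I look at the top of the path. At the transition state both groups on N2 lean away from O5, one on each face of the carbonyl plane. At the saddle point the angle sum at N2 comes to about 340°; it is 360° before the turn and 360° after the turn. Only one of the two paths over the top was computed. How far does H2 travel from N6? Before the turn H2···N6 is 3.7 Å, at the saddle point 2.7 Å, after the turn 2.1 Å. What about the pyridine ring? The departure from flat about C7-C1 reads about 5° at the saddle, against about 25° before the turn and about 0° after the turn. And the benzoxazole side? C4-N2 turns as well on the way. At the saddle point the twist about C4-N2 (zero when flat) comes to about 30°; it is about 40° before the turn and about 5° after the turn.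

I pause to recall where my numbers come from. The potential aims to copy ωB97M-V with def2-TZVPD. Now the energies. Numbers mean gas-phase electronic energy, counted from the first minimum, if nothing else is said. I find a saddle point 9.6 kcal/mol above the start in electronic energy. The path began from a single starting conformer. I turn to the first verdict. The guess of 8.5 kcal/mol for the barrier in electronic energy proved 1.1 kcal/mol too low. I also have a free energy barrier of 9.7 kcal/mol at 298 K (low modes after Grimme). I note 15.0 kcal/mol in electronic energy for the reverse step. Last, I compare the two ends. The second minimum sits 5.4 kcal/mol below the first in electronic energy. In free energy at 298 K, the end minus the start is -5.2 kcal/mol. For the end minus the start in electronic energy the forecast came to -8.0 kcal/mol, 2.6 kcal/mol too low.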